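What sits at the reacting atoms of `COCC[C:9]#[CH:7].C[S:4][OH:6]>>COCC/[CH:9]=[CH:7]/[S@:4](C)=[O:6]`?

The step drawn here, read from left to right, is a syn addition of a sulfenic acid to an alkyne over five centres, giving the vinyl sulfoxide.

Which groups do the two molecules bring? In the alkyne `COCC[C:9]#[CH:7]`, C7 is the terminal carbon and bears its own hydrogen, while C9, the internal carbon, bears a two-carbon chain ending in a methoxy group. In the sulfenic acid `C[S:4][OH:6]`, S4 bears a methyl group and O6, and O6 bears H6.

Which bonds change? C9-H6 forms, C7-S4 forms and O6-H6 breaks. C9-C7, drawn triple in the alkyne, is drawn double in the product.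

What is new in `COCC/[CH:9]=[CH:7]/[S@:4](C)=[O:6]`? C7 now bears S4 beside its hydrogen, C9 bears the former H6 beside the chain, and S4 is drawn with a double bond to O6.

One level throughout, B3LYP-D3(BJ)/def2-SVP, gas phase, geometries and harmonic frequencies included; in this class two molecules meet at the saddle point; each barrier is taken from the separated molecules.

A barrier with zero-point energy is the electronic barrier plus the change in the energy that vibrations retain at absolute zero.

The electronic barrier of this step, 10.1 kcal/mol, becomes 8.8 kcal/mol with zero-point energy: the correction amounts to -1.3 kcal/mol.

338 steps of the class are counted: their median correction is -1.3 kcal/mol, and four of five run from -1.6 kcal/mol to -0.7 kcal/mol; this step's correction lies inside that range.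

Taking 1.3 kcal/mol off the electronic barrier of each of these steps gave the one with zero-point energy to within 0.6 kcal/mol in at least four cases in five: the margin to keep.

10.1 kcal/mol less 1.3 kcal/mol leaves 8.8 kcal/mol; computed: 8.8 kcal/mol; the gap, 0.0 kcal/mol, lies inside the margin.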